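Bonds to make and break, read off `C1CC1[C:5]([CH:3]=[CH2:6])=[CH2:7].N#C[C:4]#[C:9]C#N>>N#C[C:4]1=[C:9](C#N)[CH2:7][C:5](C2CC2)=[CH:3][CH2:6]1`: C6-C4 and C7-C9 are the two to form, and the rest are changes of order. As drawn, from left to right, this step is a Diels-Alder reaction with an alkyne as the dienophile.

The diene is the four-carbon chain C7, C5, C3, C6, drawn with its double bonds at C5-C7 and C6-C3. Both ends of the chain are methylene groups: C7 and C6 each carry two hydrogens. C3 carries one hydrogen. C5 carries none and bears a cyclopropyl group, a three-membered carbon ring attached through one of its carbons, and none of that ring's bonds is on the list of changes.

The dienophile is dicyanoacetylene. C4 and C9 are the two carbons of its triple bond, and each bears one cyano group, so neither carries a hydrogen. The cyano groups stay as drawn, each with its own triple bond to nitrogen.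

The new bonds join the chain ends to the alkyne carbons: C6 to C4 and C7 to C9. C5-C7 drops to a single bond, and so does C6-C3. C3-C5, the single bond in the middle of the diene, rises to a double bond. C4-C9 goes from a triple bond to a double bond. At the saddle point the reacting atoms C4, C9, C7, C5, C3 and C6 form a ring of six atoms.

What is new in the product is a six-membered carbon ring with double bonds at C4-C9 and C3-C5, kept apart on each side by one methylene carbon, C6 on one side and C7 on the other.

B3LYP-D3(BJ)/def2-SVP, gas phase, for energies, geometries and harmonic frequencies alike; in this class two molecules meet at the saddle point, and both barriers count from the separated molecules. The energy that vibrations keep at absolute zero, the zero-point energy, differs between starting point and saddle point: that difference is added. A correction of +0.8 kcal/mol leads from 8.8 kcal/mol in electronic energy to 9.6 kcal/mol with zero-point energy. Over 78 counted reactions of the class: a median of +1.0 kcal/mol, +0.6 kcal/mol to +1.2 kcal/mol for four in five. What to try on a further reaction of the class: add 1.0 kcal/mol, allow a margin of 0.4 kcal/mol; at least four cases in five stayed inside that. For this reaction the sum is 9.8 kcal/mol, the computed barrier 9.6 kcal/mol: a gap of 0.2 kcal/mol, inside the margin.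

How often such an estimate holds was counted on some computed cases of the class; for further cases it may hold less often.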